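Study notes on one saddle point and the several numbers it carries. Start with the groups in `FC(F)(F)[C:5]#[N+:1][O-:8].C[C:7](C)=[N:3]C1CC1>>C[C:7]1(C)[O:8][N:1]=[C:5](C(F)(F)F)[N:3]1C1CC1`: the trifluoromethyl group sits on C5, and C5 is triple-bonded to N1, which holds the formal positive charge. O8 hangs on N1 and holds the formal negative charge. On the other partner, C7 carries two methyl groups and is double-bonded to N3, and N3 carries the cyclopropyl group. As drawn, from left to right, this step is a 1,3-dipolar cycloaddition of a nitrile oxide to an imine. Two bonds form, C5-N3 and O8-C7, and N3-C7 drops to a single bond while C5-N1 drops to a double bond. The product is a ring of five atoms, with both methyl groups still on C7.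

What I want pinned down for later: when someone says "the barrier" of this step, which number do they mean? Counted from where? With which method? How far apart do the answers lie?

The convention: unless something else is named, an energy here is an electronic energy at ωB97M-V/def2-TZVP on geometries from B3LYP-D3(BJ)/def2-SVP in the gas phase and a barrier is counted from the separated molecules. On that footing the step has a 6.7 kcal/mol barrier at ωB97M-V/def2-TZVP//B3LYP-D3(BJ)/def2-SVP in the gas phase, in electronic energy, above the separated molecules.

Now the start of the count. On the path the two molecules meet as a complex, and that minimum at the reactant end is a starting point of its own. From there the same saddle point carries a 12.7 kcal/mol barrier at ωB97M-V/def2-TZVP//B3LYP-D3(BJ)/def2-SVP in the gas phase, in electronic energy, above the complex of the two partners. How far apart do the two zeros lie with the method that made the geometries? Counted from the complex of the two partners the barrier in electronic energy at B3LYP-D3(BJ)/def2-SVP in the gas phase is 9.2 kcal/mol higher than counted from the separated molecules. The depth of the complex is no sharp number here: in a double-zeta basis close partners borrow each other's basis functions, and that lowers both the complex and the transition state by a few kcal/mol against the separated molecules.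

Next the method, with the structures frozen. What happens to the count from the separated molecules when only the energy evaluation changes and each stationary point stays where it was? Side by side, the barrier in electronic energy above the separated molecules in the gas phase, always with the saddle point and the minima on both sides as optimised at B3LYP-D3(BJ)/def2-SVP, comes to 2.0 kcal/mol at B3LYP-D3(BJ)/def2-SVP, 9.3 kcal/mol at B3LYP/6-31G(d), 4.6 kcal/mol at ωB97X-D/def2-SVP and 6.7 kcal/mol at ωB97M-V/def2-TZVP. Each of these can also be held against the number from the method that made the geometries. Taken one at a time, in electronic energy in the gas phase, the change from B3LYP-D3(BJ)/def2-SVP to B3LYP/6-31G(d)//B3LYP-D3(BJ)/def2-SVP raises the barrier, counted from the separated molecules, by 7.3 kcal/mol. Likewise, in electronic energy in the gas phase, the change from B3LYP-D3(BJ)/def2-SVP to ωB97X-D/def2-SVP//B3LYP-D3(BJ)/def2-SVP raises the barrier, counted from the separated molecules, by 2.6 kcal/mol.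

Last, where the path ends: at the ring, past the saddle point. The step has a reaction energy of -46.9 kcal/mol at ωB97M-V/def2-TZVP//B3LYP-D3(BJ)/def2-SVP in the gas phase, in electronic energy, between the minima at the two ends of the path. The same path has a reaction energy of -37.8 kcal/mol at B3LYP-D3(BJ)/def2-SVP in the gas phase, in electronic energy, between the minima at the two ends of the path.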